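`C[C@H:7]1[C:9](=O)[O:5][CH2:2][CH:4]=[C:6]1F`

Look first at what hangs on the ring. The carbonyl carbon C9 sits between the ring oxygen O5 and C7, and C7 carries a methyl group and one hydrogen. Next door, C6 carries the fluorine and is double-bonded to C4. C4 is joined to the methylene carbon C2, and C2 is tied back to O5. The drawn ring is a lactone with six ring atoms.

The step as drawn is `C[C@H:7]1[C:9](=O)[O:5][CH2:2][CH:4]=[C:6]1F>>C/[CH:7]=[C:6](\F)[CH:4]=[CH2:2].O=[C:9]=[O:5]`.

The step drawn here, read from left to right, is a retro-hetero-Diels-Alder loss of carbon dioxide from a 3,6-dihydro-2-pyranone to a diene.

Reading across the arrow, two bonds break: C7-C9 and C2-O5. C7-C6 rises to a double bond and so does C4-C2, while C6-C4 drops to a single bond. O5-C9 rises to a double bond, so C9 and O5 leave as carbon dioxide. The four carbons C7, C6, C4 and C2 stay joined as the diene chain. C7 keeps its methyl group and C6 keeps its fluorine.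

What should a chemist make of this from the structures alone? The forecaster reasoned that six electrons would move in a cycle around the ring. It expected one transition state and no intermediate, so the path should run in one stage. The forecaster reasoned that both breaking bonds would have to loosen in that same transition state. The forecaster argued that the methyl group would stabilize developing radical or cationic character at C7. It argued that the fluorine would donate lone-pair density into the allylic system across C2, C4 and C6. The forecaster concluded that both groups should lower the barrier a little.

The two breaking bonds should also differ. The forecaster pictured C2-O5 as an allylic bond whose cleavage would be helped by the ester oxygen joining a carboxylate-like fragment. It judged C7-C9 to be the stiffer bond, an ordinary link to a carbonyl carbon. The forecaster expected C2-O5 to change earlier along the path, with C7-C9 catching up afterward. The forecaster concluded that the heavy bond-breaking would keep the transition state central.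

Now to the calculation. For the energies along this path, the level is B3LYP-D3(BJ)/def2-SVP in the gas phase and the energies are given in electronic energy, unless something else is named; a barrier is counted from the minimum at the reactant end of the path. For the state of each bond, charges are IAO charges and bond orders are Wiberg bond orders in the IAO basis.

Keep an eye on the two ring bonds that have to go, C7-C9 and C2-O5.

3% into the stretch of the path in which the bonds change, the electronic energy at B3LYP-D3(BJ)/def2-SVP in the gas phase stands at 9.5 kcal/mol above the minimum at the reactant end of the path; C7-C9 is 1.55 Å long (bond order 0.91), C2-O5 is 1.58 Å long (0.85).

Where is the top of the climb? The transition state lies at 50% of the stretch of the path in which the bonds change.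

And how high is it? The calculation arrives at a barrier in electronic energy above the minimum at the reactant end of the path at B3LYP-D3(BJ)/def2-SVP in the gas phase that comes to 35.6 kcal/mol. Beside it stands a barrier in electronic energy above the minimum at the reactant end of the path at ωB97M-V/def2-TZVP//B3LYP-D3(BJ)/def2-SVP in the gas phase that comes to 40.8 kcal/mol.

On the height of the climb: the blind forecast of 38.0 kcal/mol for the barrier in electronic energy above the minimum at the reactant end of the path at B3LYP-D3(BJ)/def2-SVP in the gas phase lies 2.4 kcal/mol over the calculated value.

The blind forecast that the transition state would be central holds: judged by how far the bond changes have come, the transition state is central.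

Which of the two breaking bonds has moved on by the time the molecule stands at the top? C2-O5 is further along than C7-C9 at the transition state.

The same two bonds can be timed over the whole stretch: C2-O5 reaches half of its change at 39% of the stretch of the path in which the bonds change, and C7-C9 reaches half of its change at 58% of that stretch.

As for the sequence, the blind forecast that C2-O5 would change before C7-C9 along the path holds: along the path C7-C9 lags behind C2-O5.

Over how many stages do the bonds change? The forecast that the path would run in one stage holds: along the path the bonds change in one stage.

Past the top, the same two bonds are again the ones to look at, now with the carbon dioxide unit coming away from the diene chain.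

74% into the stretch of the path in which the bonds change, the electronic energy at B3LYP-D3(BJ)/def2-SVP in the gas phase stands at 27.1 kcal/mol above the minimum at the reactant end of the path; C7-C9 is 2.09 Å long (bond order 0.25), C2-O5 is 2.33 Å long (0.08).

The point at 74% of that stretch is not the path's end: its energy stands 29.3 kcal/mol above the minimum at the product end of the path.

The calculation gives a reaction energy of -2.2 kcal/mol in electronic energy between the minima at the two ends of the path at B3LYP-D3(BJ)/def2-SVP in the gas phase.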